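The groups at the reacting atoms can be read from the drawing: `COC(=O)[C:1]1([C:7](=[O:2])[N-:4][N+:9](C)(C)C)CC1>>COC(=O)[C:1]1([N:4]=[C:7]=[O:2])CC1.C[N:9](C)C`. The step drawn here, read from left to right, is a Curtius-type rearrangement of an N-acyl aminimide, the carbon group passing from the acyl carbon to nitrogen as the tertiary amine leaves. The reactant is a cyclopropane whose carbon C1 bears a methyl ester group and the acyl carbon C7; the other two ring members are methylene carbons. C7 carries the carbonyl oxygen O2 and the nitrogen N4. N4 has a formal negative charge and bears no hydrogen. It is bonded to N9, which has a formal positive charge and three methyl groups. Among the drawn changes, C1-C7 breaks, N4-N9 breaks and C1-N4 forms. C7-N4 rises to a double bond in the same step. One product is the isocyanate `COC(=O)[C:1]1([N:4]=[C:7]=[O:2])CC1`, in which C1 now bears N4 and N4 is linked through C7 to O2 in a neutral cumulated chain. The other product is trimethylamine, `C[N:9](C)C`, with N9 now neutral. The two barriers are taken from the reactant at its lowest located minimum; one level serves throughout, B3LYP-D3(BJ)/def2-SVP in the gas phase, for geometries and harmonic frequencies too; in this class one molecule passes through the saddle point. Zero-point energy is what a molecule's vibrations keep at absolute zero; a barrier takes in its change from starting point to saddle point. On this step a correction of -4.0 kcal/mol links the electronic barrier, 34.1 kcal/mol, to the barrier with zero-point energy, 30.1 kcal/mol. The corrections of 33 counted steps of the class have a median of -4.0 kcal/mol; four fifths lie from -4.2 kcal/mol to -3.9 kcal/mol; the step told here lies inside that range. Taking 4.0 kcal/mol off the electronic barrier of each of these steps gave the one with zero-point energy to within 0.2 kcal/mol in at least four cases in five: the margin to keep. On this step the rule predicts 30.1 kcal/mol, the calculation finds 30.1 kcal/mol, 0.0 kcal/mol away, inside the margin.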